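In `[S-:3][N+:5]#[C:2]c1ccc(Cl)cc1` three atoms form a chain: C2, N5 and S3. C2 carries a chlorophenyl group and is drawn with a triple bond to N5. N5 bears a formal positive charge and the terminal S3 a formal negative charge, and S3 carries no substituent. In propene, `[CH2:4]=[CH:1]C`, C1 bears the methyl group and one hydrogen, while C4 is the methylene end of the double bond C1-C4. The two ends of the chain, C2 and S3, can each take one alkene carbon, and this creates a fork. On the substituted carbon at carbon path, `Clc1ccc([C:2]#[N+:5][S-:3])cc1.C[CH:1]=[CH2:4]>>C[C@@H:1]1[C:2](c2ccc(Cl)cc2)=[N:5][S:3][CH2:4]1`, two bonds form: C2-C1 and S3-C4. On the substituted carbon at sulfur path, `Clc1ccc([C:2]#[N+:5][S-:3])cc1.C[CH:1]=[CH2:4]>>C[C@@H:1]1[S:3][N:5]=[C:2](c2ccc(Cl)cc2)[CH2:4]1`, the two new bonds are C2-C4 and S3-C1. On each path C1-C4 drops to a single bond and C2-N5 drops to a double bond. The products `C[C@H]1CSN=C1c1ccc(Cl)cc1` and `C[C@H]1CC(c2ccc(Cl)cc2)=NS1` each hold a five-membered ring. In the first the methyl-bearing ring carbon is attached to the carbon that carries the aryl group, and in the second it is attached to sulfur.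

The forecaster reasoned that S3 would be the soft, polarizable terminus and C2 the electrophilic one. It reasoned that the filled orbital of propene would be largest at C4 and that C1 would be the better site for positive character. The forecaster judged that the natural pairing would therefore be C2 with C4 and S3 with C1. The forecaster argued that a carbon-carbon bond closing at C1 would bring the methyl group too close to the aryl group on C2. It thought that the long sulfur-carbon bond would tolerate the methyl group beside it. The forecaster expected that the substituted carbon at sulfur path would have the lower barrier. It guessed a figure for the gap as well.

Energies are given in electronic energy at ωB97M-V/def2-TZVP//B3LYP-D3(BJ)/def2-SVP in the gas phase, unless something else is named, and a barrier is counted from the separated molecules. On the order of the two barriers, the blind forecast that the substituted carbon at sulfur path would have the lower barrier holds: the barrier in electronic energy above the separated molecules at ωB97M-V/def2-TZVP//B3LYP-D3(BJ)/def2-SVP in the gas phase on the substituted carbon at carbon path, 10.4 kcal/mol, is higher than that on the substituted carbon at sulfur path, 9.3 kcal/mol. The blind forecast of 2.5 kcal/mol for the gap by which the substituted carbon at sulfur path would lie below the other, both barriers taken in electronic energy above the separated molecules at ωB97M-V/def2-TZVP//B3LYP-D3(BJ)/def2-SVP in the gas phase, came out 1.4 kcal/mol too large, which counts as a hit.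

The two saddle points come next, each with two bonds forming at once. The optimised structure that joins C2 to C1 has lengths of 2.28 Å for C2-C1 and 2.71 Å for S3-C4 at the transition state of the substituted carbon at carbon path. The bond orders are of Wiberg's kind, in the IAO basis, at B3LYP-D3(BJ)/def2-SVP. C2-C1 has covered 29% of the way to its product bond order at the transition state of the substituted carbon at carbon path, and S3-C4 has covered 27% of the way to its product bond order. The rival structure, with C2 facing the methylene end, has lengths of 2.25 Å for C2-C4 and 2.81 Å for S3-C1 at the transition state of the substituted carbon at sulfur path. C2-C4 has covered 28% of the way to its product bond order, and S3-C1 has covered 24% of the way to its product bond order. As for the position of these saddle points on the way to the products, the transition state is early in both paths.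

Setting the two paths side by side gives the verdict on the computed barriers. The barrier in electronic energy above the separated molecules at ωB97M-V/def2-TZVP//B3LYP-D3(BJ)/def2-SVP in the gas phase of the substituted carbon at carbon path lies 1.1 kcal/mol above that of the substituted carbon at sulfur path. The substituted carbon at sulfur path is favoured over the substituted carbon at carbon path, of the paths computed.

The two rings can also be compared as finished products. In the calculation, the reaction energy in electronic energy between the separate, relaxed molecules of the two sides at ωB97M-V/def2-TZVP//B3LYP-D3(BJ)/def2-SVP in the gas phase on the substituted carbon at sulfur path, -53.4 kcal/mol, and that on the substituted carbon at carbon path, -52.5 kcal/mol, are about the same.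

One comparison of barriers remains. The barrier in electronic energy above the separated molecules at B3LYP-D3(BJ)/def2-SVP in the gas phase on the substituted carbon at carbon path, 6.1 kcal/mol, is higher than that on the substituted carbon at sulfur path, 4.7 kcal/mol.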